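`N/[CH:1]=[CH:6]/[CH3:4].C/[N:7]=[CH:8]\N`

The ring in which the bonds change has six atoms at the saddle point, H4, C4, C6, C1, C8 and N7, and it belongs to this reaction: `N/[CH:1]=[CH:6]/[CH3:4].C/[N:7]=[CH:8]\N>>C[NH:7][CH:8](N)[CH:1](N)[CH:6]=[CH2:4]`. One reactant carries an amino group on C1 and a double bond from C1 to C6, and C4 is the methyl carbon on C6. The other carries a methyl group on N7, a double bond from N7 to C8, and an amino group on C8. The product joins C8 to C1, and the former H4 now sits on N7. So C8-C1 forms, N7-H4 forms and C4-H4 breaks in the same step. C1-C6 drops to a single bond, C4-C6 rises to a double bond, and C8-N7 drops to a single bond.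

What has to be known before any barrier is trusted? The origin of the structures, to begin with: the saddle point and the minima on both sides were optimised at B3LYP-D3(BJ)/def2-SVP in the gas phase, and every other level is a single point on those structures. Two questions stay open. How far does the barrier differ from level to level, and how high is it at each?

Throughout, energies are given in electronic energy at B3LYP-D3(BJ)/def2-SVP in the gas phase, unless something else is named, and a barrier is counted from the separated molecules. The shifts come next, and the single point to inspect at the outset is B3LYP/def2-SVP. In the calculation, going from B3LYP-D3(BJ)/def2-SVP to B3LYP/def2-SVP//B3LYP-D3(BJ)/def2-SVP, in electronic energy in the gas phase, raises the barrier, counted from the separated molecules, by 8.0 kcal/mol. Does a second single point, at M06-2X/def2-TZVP, carry a shift of its own? For this saddle point, going from B3LYP-D3(BJ)/def2-SVP to M06-2X/def2-TZVP//B3LYP-D3(BJ)/def2-SVP, in electronic energy in the gas phase, raises the barrier, counted from the separated molecules, by 7.3 kcal/mol.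

A shift leaves open the height itself, so each barrier still has to be named. The geometry's own level comes first, with a barrier of 33.8 kcal/mol in electronic energy above the separated molecules at B3LYP-D3(BJ)/def2-SVP in the gas phase. The first single point gives a barrier of 41.8 kcal/mol in electronic energy above the separated molecules at B3LYP/def2-SVP//B3LYP-D3(BJ)/def2-SVP in the gas phase. The second single point gives a barrier of 41.2 kcal/mol in electronic energy above the separated molecules at M06-2X/def2-TZVP//B3LYP-D3(BJ)/def2-SVP in the gas phase.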